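Look first at what sits on the atoms that will react. You are given `C[CH:1]=[O:2]` and `C[C:3](C)=[CH:7]N`. In the first molecule C1 carries a methyl group and a hydrogen, and it is double-bonded to O2. In the second molecule C3 carries two methyl groups and is double-bonded to C7, while C7 carries an amino group and a hydrogen. The nitrogen is bonded to C7 and to no other reacting atom.

What has to happen? The whole reaction as drawn is `C[CH:1]=[O:2].C[C:3](C)=[CH:7]N>>C[CH:1]1[O:2][C:3](C)(C)[CH:7]1N`. Two bonds form, C7-C1 and C3-O2. C3-C7 drops to a single bond, and C1-O2 drops to a single bond. The drawn product holds a ring of four atoms. Going round that ring you pass C1, O2, C3 and C7 and come back to C1.

What would you expect with nothing but these structures in hand? A forecaster in that position would reason as follows. The forecaster reasoned that closing two pi systems into a four-membered ring in one suprafacial move would be orbitally awkward. The forecaster argued that the amino group would push electron density into the double bond and make C3 the natural nucleophilic end. It reasoned that C3 would have to end up on oxygen here, so the polarity would be mismatched. The forecaster reasoned that the mismatch would push the barrier up against the other orientation, and it guessed a figure for that height.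

Which new bond should come first? The forecaster expected C7-C1 to form first, since that would leave a tertiary cation at C3 beside an alkoxide on O2. Forming C3-O2 first should be far worse, because it would place negative charge on the carbonyl carbon. The forecaster pictured O2 then closing onto C3 as a second phase behind a single transition state, and it concluded that the path would run in two stages. It judged that the transition state would be central.

Now put all this to the calculation. You need two conventions for what comes next. The first is this: barriers are counted from the complex of the two partners; unless something else is named they are given in electronic energy, in the gas phase, at B3LYP-D3(BJ)/def2-SVP. The second is this: by bond order is meant the Wiberg bond order in the IAO basis.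

Walk along the path from the reactant end. Keep your eye on the two new bonds and on the energy beside them. Take the point close to the top of the climb. At 51% of the stretch of the path in which the bonds change the electronic energy at B3LYP-D3(BJ)/def2-SVP in the gas phase is 55.6 kcal/mol above the complex of the two partners, with C7-C1 at 1.72 Å (bond order 0.67), C3-O2 at 2.32 Å (0.26).

What is the height of that top? The calculation gives a barrier in electronic energy above the complex of the two partners at B3LYP-D3(BJ)/def2-SVP in the gas phase that comes to 55.6 kcal/mol. Right beside it stands a barrier in electronic energy above the complex of the two partners at ωB97M-V/def2-TZVP//B3LYP-D3(BJ)/def2-SVP in the gas phase that comes to 54.3 kcal/mol. As to the height of the barrier, the blind forecast of 32.0 kcal/mol for the barrier in electronic energy above the complex of the two partners at B3LYP-D3(BJ)/def2-SVP in the gas phase lies 23.6 kcal/mol under the calculated value.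

Where on the path does the transition state lie? The transition state comes at 52% of the stretch of the path in which the bonds change. The blind forecast that the transition state would be central holds: judged by how far the bond changes have come, the transition state is central.

Next, set the two new bonds against each other at that same place. At the transition state, C3-O2 is less advanced than C7-C1. Do the bonds change together or one after the other? C7-C1 is half changed at 41% of the stretch of the path in which the bonds change, and C3-O2 is half changed at 61% of that stretch. In the matter of sequence, the blind forecast that C7-C1 would change before C3-O2 along the path holds: along the path C7-C1 changes before C3-O2.

What shape does the whole path take, then? The forecast that the path would run in two stages does not hold: the path runs in one stage.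

One more stop remains on the other side of the top, with the same two bonds to read. At 97% of the stretch of the path in which the bonds change the electronic energy at B3LYP-D3(BJ)/def2-SVP in the gas phase is 20.7 kcal/mol above the complex of the two partners, with C7-C1 at 1.54 Å (bond order 0.95), C3-O2 at 1.75 Å (0.80). At 97% of that stretch the path is not yet at its end: the energy there lies 20.6 kcal/mol above the minimum at the product end of the path. The whole step has a reaction energy in electronic energy between the minima at the two ends of the path at B3LYP-D3(BJ)/def2-SVP in the gas phase that comes to 0.1 kcal/mol. For steps much like this one the more reliable ωB97M-V/def2-TZVP puts the reaction energy about 6 kcal/mol lower than B3LYP-D3(BJ)/def2-SVP does, which would make it about -6 kcal/mol for this step. In electronic energy the step is therefore downhill, not uphill.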